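Bonds to track in `c1ccc(O[C@H:3]([CH:9]=[CH2:7])[O:4][C:2]#[N:5])cc1>>c1ccc(O/[CH:3]=[CH:9]/[CH2:7][N:5]=[C:2]=[O:4])cc1`: N5-C7 has to form and O4-C3 has to break.

As drawn, from left to right, this step is a [3,3]-sigmatropic rearrangement of an allylic cyanate or thiocyanate to an isocyanate or isothiocyanate.

The reactant is a neutral molecule with no formal charges, and its allyl unit is the three carbons C3, C9 and C7. C3 is a stereocentre and carries four different things: one hydrogen, the phenoxy oxygen, the cyanate oxygen O4, and C9. C9 bears one hydrogen and is double-bonded to C7, the terminal methylene end with its two hydrogens. O4 links C3 to C2, and C2 is triple-bonded to N5, so the cyano group hangs off O4 with N5 as its free end. The phenyl ring and its oxygen stand outside the list of changing bonds; they simply ride along on C3.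

At the saddle point the reacting atoms N5, C2, O4, C3, C9 and C7 form a ring of six atoms. Besides the one bond that forms and the one that breaks, four bonds change order as drawn. C2-O4 rises to a double bond. N5-C2 drops to a double bond. C3-C9 rises to a double bond. C9-C7 drops to a single bond.

New in the product: N5 sits on C7, and O4 is a terminal oxygen on C2, which completes the isocyanate unit on the methylene carbon. C3 now bears one hydrogen and the phenoxy oxygen, and the molecule has no stereocentre. The C3-C9 double bond is drawn trans.

Gas phase, electronic energies, barriers from the reactant at its lowest located minimum; the geometries come from B3LYP-D3(BJ)/def2-SVP.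

9.3 kcal/mol at B3LYP/def2-SVP, 7.9 kcal/mol at B3LYP-D3(BJ)/def2-SVP: this step's barrier moves by -1.4 kcal/mol between the two.

The 165 steps of its class computed alike show -1.8 kcal/mol in the median for that change, eight of ten between -2.7 kcal/mol and -0.8 kcal/mol: this step lies inside that span.

Add the class's median to a barrier at B3LYP/def2-SVP: in eight of ten or more of these steps the sum lay within 1.0 kcal/mol of the barrier at B3LYP-D3(BJ)/def2-SVP; on a next step of the class allow for as much.

For this step too the sum came within the allowance: 7.5 kcal/mol, 0.4 kcal/mol from its barrier at B3LYP-D3(BJ)/def2-SVP; taken as it is, the barrier at B3LYP/def2-SVP misses that at B3LYP-D3(BJ)/def2-SVP by 1.4 kcal/mol; this step is itself among the 165 steps counted.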